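In the ylide `[CH2-:4]/[N+:1](C)=[CH:3]/C#N`, the positively charged N1 carries a methyl group and sits between two carbon ends: C4, a bare methylene bearing the formal negative charge, and C3, which holds one hydrogen and the cyano group. In the alkene `[CH2:6]=[CH:2]OC(C)=O`, C2 carries the acetoxy group through its oxygen, while C6 is an unsubstituted methylene end. The labelled equation is `C/[N+:1]([CH2-:4])=[CH:3]\C#N.CC(=O)O[CH:2]=[CH2:6]>>CC(=O)O[C@@H:2]1[CH2:4][N:1](C)[C@H:3](C#N)[CH2:6]1`. The product `CC(=O)O[C@H:2]1[CH2:6][C@@H:3](C#N)[N:1](C)[CH2:4]1` contains a five-membered ring. To build it, C3-C6 forms and C4-C2 forms, so the carbon with the cyano group joins the unsubstituted alkene end and the bare ylide carbon joins the carbon with the acetoxy group. The alkene bond C6-C2 and the ylide bond N1-C3 each drop to a single bond, and the formal charges on N1 and C4 are gone in the drawn product. The saddle point located for this step has the endo shape.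

Two molecules meet at one saddle point, and the structures alone carry no energy scale. How high does that saddle point lie relative to the two reactants? And does one set of geometries give one number, or as many numbers as there are methods applied to it?

A convention is needed before any energy is quoted: the level is ωB97M-V/def2-TZVP//B3LYP-D3(BJ)/def2-SVP in the gas phase and the energies are given in electronic energy, unless something else is named; a barrier is counted from the separated molecules. Under this convention the calculation gives a barrier in electronic energy above the separated molecules at ωB97M-V/def2-TZVP//B3LYP-D3(BJ)/def2-SVP in the gas phase that comes to 1.7 kcal/mol.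

The next question is what the other methods make of the same structures. Set side by side, keeping the structures of the saddle point and of the minima on both sides as B3LYP-D3(BJ)/def2-SVP gave them, the barrier in electronic energy above the separated molecules in the gas phase is -1.6 kcal/mol at B3LYP-D3(BJ)/def2-SVP, 1.9 kcal/mol at B3LYP-D3(BJ)/def2-TZVP, -2.7 kcal/mol at PBE0-D3(BJ)/def2-SVP, 3.4 kcal/mol at ωB97X-D/def2-TZVP and 1.7 kcal/mol at ωB97M-V/def2-TZVP.

Each of these values can also be referred to the method that produced the geometries. With the basis set alone changed, set against B3LYP-D3(BJ)/def2-SVP, B3LYP-D3(BJ)/def2-TZVP//B3LYP-D3(BJ)/def2-SVP raises the barrier, counted from the separated molecules, by 3.5 kcal/mol, both in electronic energy in the gas phase. With the functional alone changed, set against B3LYP-D3(BJ)/def2-SVP, PBE0-D3(BJ)/def2-SVP//B3LYP-D3(BJ)/def2-SVP lowers the barrier, counted from the separated molecules, by 1.1 kcal/mol, both in electronic energy in the gas phase. With both changed, set against B3LYP-D3(BJ)/def2-SVP, ωB97X-D/def2-TZVP//B3LYP-D3(BJ)/def2-SVP raises the barrier, counted from the separated molecules, by 4.9 kcal/mol, both in electronic energy in the gas phase.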